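Student: Which bonds have to be made and broken in `C[S@@:8](=O)[O:6][CH2:3][C:1]#[C:5]c1cccc(F)c1>>C[S@@:8](=O)(=[O:6])[C:5](c1cccc(F)c1)=[C:1]=[CH2:3]`, and how high is the barrier of this step?

Tutor: C5-S8 forms and C3-O6 breaks. As drawn, from left to right, this step is a [2,3] rearrangement of a propargyl sulfinate to an allenyl sulfone. Let us read the reactant along its chain. S8 carries a methyl group, one doubly bonded oxygen and O6, and O6 joins it by a single bond to the methylene carbon C3. C3 is bonded to C1, C1 is triply bonded to C5, and C5 bears a phenyl ring with a fluorine meta to the alkyne. At the saddle point S8, O6, C3, C1 and C5 form a ring of five atoms. Beside the two bonds already named, C1-C3 rises to a double bond and O6-S8 rises to a double bond, and C5-C1, triple in the reactant, is a double bond in the product. New in the product is the allene unit: C3 is a terminal methylene, C1 has a double bond on each side, and C5 bears the aryl ring and S8. S8 is now a sulfone sulfur with two doubly bonded oxygens. B3LYP-D3(BJ)/def2-SVP for energies, geometries and harmonic frequencies alike, an ideal gas at 298.15 K and 1 atm; in this class one molecule passes through the saddle point, and barriers count from the reactant at its lowest located minimum. To reach a free energy of activation the electronic barrier is corrected for zero-point energy, for thermal enthalpy and, through minus the temperature times its change, for entropy. This step's barrier goes from 33.5 kcal/mol in electronic energy to 36.0 kcal/mol in free energy: by +2.5 kcal/mol. The class is counted over 30 steps: their median correction is +1.6 kcal/mol, and four in five of them fall between 0.0 kcal/mol and +2.3 kcal/mol; the step told here lies over that range. To estimate a further step of this class, add 1.6 kcal/mol to its electronic barrier and expect to be within 1.6 kcal/mol, as for at least four in five counted steps. Here: 35.1 kcal/mol by the sum, 36.0 kcal/mol by the calculation: 0.9 kcal/mol apart, inside the margin; the margin is the longer of that range's two sides from the median, so a step beyond the end nearer the median can still lie inside it. A basis as small as def2-SVP describes oxidised sulfur poorly. B3LYP-D3(BJ)/def2-SVP puts this step's electronic barrier too high: on the same geometries ωB97M-V/def2-TZVP gives 28.0 kcal/mol.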